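Which bonds change in this step, and where does its barrier stand among steps of its kind? Start with the groups on the reacting atoms in the drawing, `CC/[N:8]=[C:2](\c1ccoc1)[N:3](C)[C:6](C)=O>>CC[N:8](/[C:2](c1ccoc1)=[N:3]/C)[C:6](C)=O`. In the reactant, N8 bears an ethyl group and is doubly bonded to C2. C2 also bears a furan ring, joined through a ring carbon that has no bond to the ring oxygen, and it is singly bonded to N3. N3 bears a methyl group and C6, the carbonyl carbon of an acetyl group, and C6 carries a methyl group of its own. As drawn, from left to right, this step is a 1,3-shift of an acyl group between the two nitrogens of an amidine. C6-N3 breaks and C6-N8 forms. C2-N8 drops to a single bond, and N3-C2 rises to a double bond. In the product, N8 has three single bonds, to its ethyl group, to C2 and to C6, while N3 bears its methyl group and the double bond to C2. Counted from the reactant at its lowest located minimum: electronic energies, gas phase, geometries from B3LYP-D3(BJ)/def2-SVP throughout. The barrier of this step: 31.8 kcal/mol at M06-2X/def2-TZVP; 30.4 kcal/mol at ωB97M-V/def2-TZVP; the move, -1.4 kcal/mol. For that change the class's median is -1.8 kcal/mol over 76 steps computed alike; eight of ten lie between -2.2 kcal/mol and -1.3 kcal/mol; this step lies inside that span. For a next step of this class computed alike, add the class's median to its barrier at M06-2X/def2-TZVP and allow 0.5 kcal/mol either way for the barrier at ωB97M-V/def2-TZVP: of the steps counted, eight of ten or more bear that out. If nothing is added, this step's barrier at M06-2X/def2-TZVP is 1.4 kcal/mol off the one at ωB97M-V/def2-TZVP; adding the median gives 30.0 kcal/mol and leaves 0.4 kcal/mol: within the allowance. The 76 steps counted include this step.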